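`C/[N:8]=[N:1]/[CH:5]=[CH:9]\O`

Let us start with the bonds. C9-N8 forms, and that is the one new bond as drawn. C9-C5 drops to a single bond, C5-N1 rises to a double bond, and N1-N8 drops to a single bond. We write the reactant as `C/[N:8]=[N:1]/[CH:5]=[CH:9]\O`, an open chain in which N8 carries the methyl group and C9 carries the hydroxyl group. The product is `C[N:8]1[N:1]=[CH:5][CH:9]1O`, where N8 is bonded to C9. At the saddle point the reacting atoms N8, N1, C5 and C9 form a ring of four atoms.

The saddle point and the minima on both sides of it were optimised at B3LYP-D3(BJ)/def2-SVP in the gas phase. Every other level we look at is a single point on those structures. Before any energy goes on the board we fix our convention: unless something else is named, an energy here is an electronic energy at B3LYP-D3(BJ)/def2-SVP in the gas phase, and a barrier is counted from the minimum at the reactant end of the path.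

What do we want to know? How high is the climb to this four-atom ring? And how much does that number move when we change the level and keep the structures?

We take the shifts in turn, beginning with the level that shares a basis set with the geometry's own. The calculation gives that going from B3LYP-D3(BJ)/def2-SVP to B3LYP/def2-SVP//B3LYP-D3(BJ)/def2-SVP, in electronic energy in the gas phase, moves the barrier, counted from the minimum at the reactant end of the path, by 0.4 kcal/mol, which counts as about the same. Then we go on to the other level, where the calculation gives that going from B3LYP-D3(BJ)/def2-SVP to M06-2X/def2-TZVP//B3LYP-D3(BJ)/def2-SVP, in electronic energy in the gas phase, moves the barrier, counted from the minimum at the reactant end of the path, by 0.9 kcal/mol, which counts as about the same.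

Now the barriers themselves, in the same order of levels. According to the calculation, keeping the structures of the saddle point and of the minima on both sides as B3LYP-D3(BJ)/def2-SVP gave them, the barrier in electronic energy above the minimum at the reactant end of the path in the gas phase is 54.4 kcal/mol at B3LYP-D3(BJ)/def2-SVP, 54.8 kcal/mol at B3LYP/def2-SVP and 53.5 kcal/mol at M06-2X/def2-TZVP.

What does the ring closure cost between the two minima? At the geometry's own level the calculation gives a reaction energy of 25.6 kcal/mol in electronic energy between the minima at the two ends of the path at B3LYP-D3(BJ)/def2-SVP in the gas phase. Next to it on the board we write a reaction energy of 25.9 kcal/mol in electronic energy between the minima at the two ends of the path at B3LYP/def2-SVP//B3LYP-D3(BJ)/def2-SVP in the gas phase. For the remaining level the calculation gives a reaction energy of 18.4 kcal/mol in electronic energy between the minima at the two ends of the path at M06-2X/def2-TZVP//B3LYP-D3(BJ)/def2-SVP in the gas phase.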